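`CC/[C:6](=[N:1]\C)[C:4](C)=[N+:3]=[N-:2]>>CC[c:6]1[n:1](C)[n:2][n:3][c:4]1C`

`COC/[C:6](=[N:1]\C)[C:4](C)=[N+:3]=[N-:2]>>COC[c:6]1[n:1](C)[n:2][n:3][c:4]1C`

The two reactions shown share their class: either one, taken from left to right as drawn, is a ring closure of an alpha-diazoimine to a 1,2,3-triazole.

One thing changes between the two drawings: the group on C6, an ethyl group in the ethyl member and a methoxymethyl group in the methoxymethyl member. On the left-hand side of each reaction stands an open chain. There C6 carries that group, is double-bonded to N1 and is joined by a single bond to C4. C4 carries the diazo unit, with a positive formal charge on N3 and a negative one on the end nitrogen, N2. On the right-hand side stands a triazole, a five-membered ring with no formal charges. Its ring atoms are N1, N2, N3, C4 and C6. The one new bond is N1-N2, which joins the imine nitrogen to the end nitrogen of the diazo unit and closes the ring. No bond is gone from the drawing. N1-C6 and N3-C4 drop to single bonds, and C6-C4 rises to a double bond. The changed group sits directly on C6, an atom whose bonds change, on the left-hand side and on the right-hand side alike. In the methoxymethyl member, the oxygen of that group is one carbon away from C6.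

Reactants and products keep their gas-phase structures, and the solvent model is applied to these in a single-point calculation; lower means more negative or less positive, and a lower member is named only where the two differ by more than 1.0 kcal/mol; one definition serves both members: right-hand side less left-hand side, taken between the reactant and the product, each at its lowest located minimum; the level B3LYP-D3(BJ)/def2-SVP and electronic energy are common to the four reaction energies.

The reaction energies in the gas phase are -26.0 kcal/mol (the ethyl member) and -28.2 kcal/mol (the methoxymethyl member); the two differ by 2.2 kcal/mol, with the methoxymethyl member the lower.

In a conductor-like polarizable continuum model of toluene the ethyl member shows a reaction energy of -28.4 kcal/mol, the methoxymethyl member one of -30.0 kcal/mol: the methoxymethyl member is lower in reaction energy by 1.6 kcal/mol.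

Run the methoxymethyl member's reaction forwards and the ethyl member's backwards, on paper: the energy of that exchange is the methoxymethyl member's reaction energy less the ethyl member's.

From the gas phase to the conductor-like model of toluene, -2.4 kcal/mol is the shift of the ethyl member's reaction energy and -1.8 kcal/mol that of the methoxymethyl member's: the difference goes from -2.2 kcal/mol to -1.6 kcal/mol, a change of 0.6 kcal/mol.

Within the class (31 counted pairs from 31 reactions), the median shift of a reaction energy is 2.3 kcal/mol in size, the median change of a difference 0.5 kcal/mol; eight in ten differences change by 0.8 kcal/mol or less; a lower member can be named in the gas phase in 23 pairs: in the conductor-like model of toluene the same member is lower in 23, the other in none, and the call is too close in none; this pair is part of that count.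

Given a further pair from this class, take the difference as it stands in the gas phase and use that value in the conductor-like model of toluene: eight pairs out of ten stay within 0.8 kcal/mol; of the 23 ranked pairs the ranking survives in 23; one reaction energy alone shifts by 2.3 kcal/mol in the median, at least double the 0.5 kcal/mol of a difference; the accuracy of the continuum model is not what these counts test.

This pair's own difference changes by 0.6 kcal/mol between the two settings, within the rule's 0.8 kcal/mol; and the methoxymethyl member keeps the lower reaction energy from the gas phase to the conductor-like model of toluene.

How often such an estimate holds was counted on some computed cases of the class; for further cases it may hold less often.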